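We start from the reactant side as drawn, with the whole step beside it: `C=C(O[CH:6]=[O:3])[C:1](=C)[NH2:9]>>C=C1O[CH:6]([NH2:9])[O:3][C:1]1=C`. What we have is an open chain: two neighbouring carbons, each carrying a terminal methylene group, one bearing an amino group, the other a formate ester through its oxygen. On the product side a five-membered ring with two oxygens stands there, and the amino group sits on the former formyl carbon. Bonds C6-N9 and C1-O3 form, C1-N9 breaks.

In the order reactant end of the path, transition state, product end, the bonds that change have these Wiberg orders (IAO basis, at B3LYP-D3(BJ)/def2-SVP): C6-N9 0.00, 0.88, 1.03; C1-O3 0.00, 0.42, 1.02; C1-N9 1.14, 0.51, 0.00; C6-O3 1.87, 1.20, 0.94.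

The reacting atoms C1, N9, C6 and O3 form a ring of four atoms at the transition state. C6-N9 joins the amino nitrogen to the formyl carbon, and C1-O3 joins the carbonyl oxygen to the vinylic carbon that the nitrogen leaves; in the calculation, of the bonds that form or break, C6-N9, which forms, has come furthest at the transition state, 86% of its change in bond order, and C1-O3, which forms, least, 41%.

Again reactant end, transition state, product end of the path: the labelled atoms' IAO charges, at B3LYP-D3(BJ)/def2-SVP, in e: C6 0.40, 0.37, 0.38; O3 -0.40, -0.53, -0.35; C1 0.11, 0.19, 0.18; N9 -0.49, -0.38, -0.56.

O3 is the carbonyl oxygen of the formate group, bonded as drawn only to C6, and N9 is the nitrogen of the amino group, which keeps both its hydrogens on each side of the drawing. For these two atoms the computed charges show that O3 is more negative at the transition state than at either end of the path: by 0.13 e than at the reactant end, by 0.18 e than at the product end; N9 is more positive at the transition state than at either end of the path: by 0.11 e than at the reactant end, by 0.18 e than at the product end.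

Reactant end of the path, transition state, product end: in that order, the sum of the Wiberg orders of the changing bonds that end at one atom: O3 (C1-O3 and C6-O3): 1.87, 1.62, 1.96, the transition state's the lowest of the three; N9 (C6-N9 and C1-N9): 1.14, 1.39, 1.03, the transition state's the highest of the three.

Of every 100 labelled atoms, in the steps computed for this set as this one was, that have two or more changing bonds and are more negative at the transition state than at either end of the path, the sum of these bonds' orders is lowest at the transition state, by 0.10 or more against both ends, in 95, neither lowest nor highest by that much in 5, and highest in 0; O3 is one of the 95 with the lowest sum at the transition state.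

For this migration of the amino group from C1 to C6 with closure of the ring, the calculation gives a 69.9 kcal/mol barrier in electronic energy above the minimum at the reactant end of the path at ωB97M-V/def2-TZVP//B3LYP-D3(BJ)/def2-SVP in the gas phase.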